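In `O=[C:2](O)[O:6]N[C:7](=O)[NH2:8]>>O=[C:2](O)[NH2:8].O=[C:7]1N[O:6]1`, C2-N8 and C7-O6 have to be made, and C2-O6 and C7-N8 have to be broken. The steps of one class all share one pattern of changing bonds between the same elements; in this step a carbon-nitrogen bond forms, a carbon-oxygen bond forms, a carbon-nitrogen bond breaks and a carbon-oxygen bond breaks; the members are steps that start from one molecule, taken from two public data sets and computed anew. The sorting looks at the changing bonds and at which of them share an atom, at nothing beyond in the molecule; the members hold up to 10 non-hydrogen atoms.

What does the single starting molecule look like around these atoms? It is an open chain with a carbonyl carbon at each end of a nitrogen-oxygen link. C7 carries a double-bonded oxygen, the amino nitrogen N8 and an unlabelled nitrogen with one hydrogen. That unlabelled nitrogen is bonded to O6, and O6 is bonded to C2. C2 carries a double-bonded oxygen and a hydroxyl group as well as O6.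

How do the four atoms change partners? The two carbons exchange their neighbours: C2 gives up O6 and takes N8, while C7 gives up N8 and takes O6. At the saddle point C2, N8, C7 and O6 form a ring of four atoms.

What comes out of the exchange? One molecule becomes two. N8 now sits on C2 as an amino group, which makes `NC(=O)O`, carbamic acid. O6 now bridges C7 and the unlabelled nitrogen, and `O=[C:7]1N[O:6]1` is a new three-membered ring of one carbon, one nitrogen and one oxygen, with a carbonyl group at C7.

The geometries come from B3LYP-D3(BJ)/def2-SVP; the barriers, electronic energies in the gas phase, count from the minimum at the reactant end of the path. From B3LYP/def2-SVP to B3LYP-D3(BJ)/def2-SVP this step's barrier goes from 72.2 kcal/mol to 71.4 kcal/mol: by -0.8 kcal/mol. For that change the class's median is -0.2 kcal/mol over 107 steps computed alike; eight of ten lie between -0.8 kcal/mol and +0.3 kcal/mol; this step lies at the lower edge of that span. The class's median move is small, -0.2 kcal/mol, so it is the allowance that counts; what carries over to a next step computed alike is the barrier at B3LYP/def2-SVP plus the class's median, with an allowance of 0.6 kcal/mol, as an estimate of the barrier at B3LYP-D3(BJ)/def2-SVP: eight of ten or more of the counted steps lay inside. If nothing is added, this step's barrier at B3LYP/def2-SVP is 0.8 kcal/mol off the one at B3LYP-D3(BJ)/def2-SVP; the sum with the median, 72.0 kcal/mol, is 0.6 kcal/mol off, within the allowance. This step belongs to the 107 steps counted.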